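Which bonds have to be broken and made in `N#CC[C@H:9]1[CH2:5][O:6][C:1]1=O>>N#CC[CH:9]=[C:1]=O.[CH2:5]=[O:6]`?

The step drawn here, read from left to right, is a [2+2] cycloreversion of a beta-lactone to a ketene and a carbonyl compound.

The two bonds to break are C9-C5 and O6-C1. No pair of separate atoms becomes newly joined: the new double bonds arise between partners already bonded to each other. C9-C1 rises to a double bond, and C5-O6 rises to a double bond. The reactant `N#CC[C@H:9]1[CH2:5][O:6][C:1]1=O` is a lactone with a four-membered ring. The product side holds two molecules, the ketene `N#CC[CH:9]=[C:1]=O` and formaldehyde `[CH2:5]=[O:6]`. C1, the carbonyl carbon of the lactone, becomes the ketene carbon bonded to C9. C5, the ring methylene, becomes the carbon of formaldehyde, with O6 as its oxygen. C9 is drawn as a stereocentre bearing one hydrogen and the cyanomethyl group; in the ketene it is drawn with no stereo mark.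

Reaction energies are differences between the separate, relaxed molecules of the two sides; only the level of the energy changes: the geometries are those of B3LYP-D3(BJ)/def2-SVP; electronic energies in the gas phase are used throughout. The reaction energy of this step is 37.7 kcal/mol at M06-2X/def2-TZVP, 38.7 kcal/mol at ωB97M-V/def2-TZVP; the shift is +1.0 kcal/mol. Among the 167 steps counted for this class, the same change of level shifts the reaction energy by +1.6 kcal/mol in the median, by +1.0 kcal/mol to +2.1 kcal/mol in eight of ten; among those counted, this step lies at the lower end of that span. With a further step of this class in hand, the class's rule gives its reaction energy at ωB97M-V/def2-TZVP as the one at M06-2X/def2-TZVP plus 1.6 kcal/mol, with a margin of 0.6 kcal/mol, that span's farthest reach from its median; the margin tells how well the one level can stand in for the other in this class, not how accurate either is. Worked on this step, 37.7 kcal/mol plus 1.6 kcal/mol makes 39.3 kcal/mol, where ωB97M-V/def2-TZVP gives 38.7 kcal/mol, 0.6 kcal/mol away, inside the margin.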